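Given `c1ccc([C:3]#[N+:1][CH2-:2])cc1.O=C[CH:9]=[CH2:4]>>O=C[C@@H:9]1[C:3](c2ccccc2)=[N:1][CH2:2][CH2:4]1`, which bonds does this step make and change, and how does it stand in its class? C3-C9 and C2-C4 have to be made, and C9-C4 drops to a single bond. The step drawn here, read from left to right, is a 1,3-dipolar cycloaddition of a nitrile ylide to an alkene. The left side holds two molecules. In the ylide, a phenyl group is bonded to C3, C3 is triple-bonded to N1, and N1 is bonded to C2, a methylene carbon. As drawn, N1 carries a formal positive charge and C2 a formal negative charge. The second molecule is an alkene with an aldehyde group: C4 is its methylene end, double-bonded to C9, and C9 bears one hydrogen and the aldehyde group. The right side holds one neutral molecule with a five-membered ring, made up of C3, N1, C2, C4 and C9. The triple bond between C3 and N1 on the left is a double bond in this ring, and the phenyl group stands on C3. Both formal charges are gone. C2 and C4 are neighbouring ring methylene carbons. C9 is a ring stereocentre, drawn as one configuration, bonded to C3 and C4. The geometries come from B3LYP-D3(BJ)/def2-SVP and stay the same at both levels; by reaction energy is meant the difference between the separate, relaxed molecules of the two sides; electronic energies in the gas phase are used throughout. This step's reaction energy is -62.2 kcal/mol at B3LYP/def2-SVP and -69.8 kcal/mol at B3LYP-D3(BJ)/def2-SVP: a shift of -7.6 kcal/mol. Within the class, over 262 counted steps, the shift has a median of -7.4 kcal/mol, eight of ten from -9.0 kcal/mol to -6.1 kcal/mol; among those counted, this step lies inside that span. For a further step in this class, take 7.4 kcal/mol off its reaction energy at B3LYP/def2-SVP to estimate the one at B3LYP-D3(BJ)/def2-SVP, allowing 1.6 kcal/mol, that span's farthest reach from its median; it is the shift's spread that the margin measures: how near either level comes to the true value is another matter. This step by the rule: -62.2 kcal/mol less 7.4 kcal/mol comes to -69.6 kcal/mol; the calculation at B3LYP-D3(BJ)/def2-SVP has -69.8 kcal/mol; the two values lie 0.2 kcal/mol apart, inside the margin.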